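The bonds to be made and broken, named by their atom labels, can be read from `CC[C:5]#[N+:9][CH2-:4].CCC[C:1]#[N:7]>>CCC[C:1]1=[N:7][CH2:4][N:9]=[C:5]1CC`. As drawn, from left to right, this step is a 1,3-dipolar cycloaddition of a nitrile ylide to a cyano group. Two bonds have to be made, C5-C1 and C4-N7, and no drawn connection between atoms is broken outright. The left side holds two molecules. The ylide `[CH2-:4][N+:9]#[C:5]CC` is an open chain of three non-hydrogen atoms, C4, N9 and C5, with a formal negative charge on the methylene end C4 and a formal positive charge on N9. C4 carries two hydrogens, and C5 carries an ethyl group. The second molecule, `CCC[C:1]#[N:7]`, is butanenitrile: its cyano group consists of C1 and N7, and C1 carries a propyl group, while N7 has no substituent. The right side holds one molecule, `CCC[C:1]1=[N:7][CH2:4][N:9]=[C:5]1CC`, a neutral five-membered ring of C1, N7, C4, N9 and C5. The new bond C5-C1 joins the carbon bearing the ethyl group to the carbon bearing the propyl group. The new bond C4-N7 joins the methylene end of the ylide to the nitrogen of the cyano group. The C1-N7 triple bond drops to a double bond, and the carbon-nitrogen triple bond of the ylide is likewise drawn as a double bond in the product. The formal charges of the ylide are gone on the right. The level is B3LYP-D3(BJ)/def2-SVP in the gas phase, for geometries and harmonic frequencies too; both reaction energies are differences between the separate, relaxed molecules of the two sides, product side less reactant side; in this class two molecules become one. This step's reaction energy is -61.7 kcal/mol in electronic energy and -56.5 kcal/mol with zero-point energy: a correction of +5.2 kcal/mol. The correction is a change in zero-point energy, the energy that every vibration keeps even at absolute zero: one molecule made from two has more vibrations than the two had together. Over all 30,156 computed steps in which two molecules become one, whatever their class, none larger than 28 non-hydrogen atoms, the corrections have their median at +4.5 kcal/mol; +3.4 kcal/mol to +5.6 kcal/mol holds four in five; for a step whose class is not counted, that gives the rule by the count of molecules: electronic reaction energy plus 4.5 kcal/mol, margin 1.1 kcal/mol. That count is mostly of cycloadditions, though, and a whole class of any kind can lie outside its margin. Narrowed to this class (54 counted steps) the median correction is +5.3 kcal/mol and four in five fall between +5.0 kcal/mol and +5.9 kcal/mol; this step's own correction lies inside that range. Knowing the class sharpens the estimate: add 5.3 kcal/mol to the electronic reaction energy of a further step to reach the one with zero-point energy, margin 0.6 kcal/mol (how far that range reaches from its median: at least four in five of the counted steps stay within that margin); the two margins come from how far the corrections scatter; the error of the level itself is in neither. On this step, by the count of molecules alone, -61.7 kcal/mol plus 4.5 kcal/mol gives -57.2 kcal/mol, which lies 0.7 kcal/mol from the computed -56.5 kcal/mol: inside the count's margin of 1.1 kcal/mol. The class's rule on this step: -61.7 kcal/mol plus 5.3 kcal/mol gives -56.4 kcal/mol, which lies 0.1 kcal/mol from the computed -56.5 kcal/mol, inside the class's margin of 0.6 kcal/mol; the nearer estimate is the class's.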